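The bonds to be made and broken are read off the labelled reaction `C[N-:1][N+:9]#[C:4]C(F)(F)F.C[C:5](CO)=[CH2:2]>>C[N:1]1[N:9]=[C:4](C(F)(F)F)[C@@:5](C)(CO)[CH2:2]1`: C4-C5 and N1-C2 have to form, and no bond between two atoms is lost entirely. As drawn, from left to right, this step is a 1,3-dipolar cycloaddition of a nitrile imine to an alkene. The first reactant, `C[N-:1][N+:9]#[C:4]C(F)(F)F`, has three reacting atoms in a chain: N1, N9 and C4. N1 carries a methyl group and a formal negative charge. N9 carries a formal positive charge and has no substituent of its own; it is joined to N1 by a single bond and to C4 by a triple bond. C4 bears no hydrogen and carries a trifluoromethyl group, with three fluorine atoms on the carbon next to C4. The second reactant, `[CH2:2]=[C:5](C)CO`, is an alkene with a double bond between C5 and C2. C2 is a methylene end with two hydrogens. C5 bears no hydrogen; it carries a methyl group and a hydroxymethyl group. In the step, C4 bonds to C5, the substituted carbon of the alkene, and N1 bonds to C2, the methylene end. C4-C5 is a new bond between two carbons, and N1-C2 is a new bond between nitrogen and carbon. C5-C2 drops to a single bond. C4-N9 drops to a double bond. N1-N9 is drawn as a single bond in the reactant and in the product. The formal charges on N1 and N9 are absent from the product, `C[N:1]1[CH2:2][C@:5](C)(CO)[C:4](C(F)(F)F)=[N:9]1`, which is drawn neutral. Its ring has five atoms, N1, N9, C4, C5 and C2 in that order around the ring, and the new bond N1-C2 closes it. N1 keeps its methyl group. C4 keeps its trifluoromethyl group and stands in the ring with a double bond to N9. C5 is now a ring carbon with four carbon neighbours: C4, C2, the methyl carbon and the hydroxymethyl carbon. The product is drawn with a defined configuration at C5. C2 is still a methylene group, now between C5 and N1. The hydroxymethyl group takes no part in the bond changes as drawn. A bond's progress is the share made of its change in Wiberg bond order from end to end of the path; the energies, electronic, in the gas phase, at B3LYP-D3(BJ)/def2-SVP, count from the complex of the two partners. The step has a barrier of 9.7 kcal/mol and a reaction energy of -63.3 kcal/mol. The saddle point has C4-C5 at 2.39 Å (bond order 0.22) and N1-C2 at 2.43 Å (bond order 0.20). The 273 steps of its class, computed alike, have a median of 23% for how far the two forming bonds have come at the saddle point, and eight of ten lie between 19% and 26%; here it is 22% on the mean: this step lies inside that span. Halved at the median of their reaction energies, -56.0 kcal/mol, these steps show a median of 22% at the saddle points of the more downhill half and of 25% in the other half: in this class the bonds have come less far at the saddle points of the more downhill steps; this step is of the more downhill half. Three classes computed alike, in the order of their median reaction energies, each with that median and with the median of how far the bonds have come at its saddle points: this step's class, 273 steps: -56.0 kcal/mol, 23%; a [2+2] cycloaddition of two ketenes to a 4-alkylidene beta-lactone (the diketene type), 251 steps: -30.8 kcal/mol, 33%; a [2+2] cycloreversion of a cyclobutanone to a ketene and an alkene, 32 steps: +22.7 kcal/mol, 52%. A next step of this step's class has 4 points to allow for around the class's median: eight of ten or more of its steps keep within that; less far the more downhill that next step is.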